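On seeing the two structures, the forecaster thought of a ring closure in which four atoms of the vinyl ketone and two carbons of the cyclic enol ether join up in one act. The forecaster reasoned that the trifluoromethyl group should pull down the accepting orbital of the ketone, so that electrons should flow from the enol ether toward it. The forecaster argued that this connectivity would waste the natural polarisation of the enol ether, so that charge separation should stay muted and the barrier should be raised by the mismatch. It reasoned that carbon-carbon bonding generally runs ahead of carbon-oxygen bonding in additions of this kind, so the carbon-carbon contact was expected to be the shorter of the two at the saddle point. The forecaster judged that a reaction which gives off energy should have its transition state on the early side, and that the barrier should come out moderate.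

What has to be known before any of this can be tested? To begin with, who is who: partner A is `[CH2:5]=[CH:7][C:9](=[O:1])C(F)(F)F`, which bears O1, C5, C7 and C9, and partner B is `[CH:3]1=[CH:6]OCC1`, which bears C3 and C6. As drawn, C5-C6 forms and O1-C3 forms, and the reacting atoms make up a ring of six atoms at the endo transition state.

How long are the two contacts there? The carbon-carbon one comes up for inspection now, and the optimised structure has C5-C6 measuring 2.07 Å at the transition state. The forecast of 2.08 Å for C5-C6 was 0.01 Å too long, which counts as a hit. The same structure shows O1-C3 measuring 2.17 Å. On the carbon-oxygen contact, the forecast of 2.35 Å for O1-C3 was 0.18 Å too long.

A length alone does not say how much bonding there is, and for that a definition is needed: charges are IAO charges and bond orders are Wiberg bond orders in the IAO basis, at B3LYP-D3(BJ)/def2-SVP. With that settled, C5-C6 has made 44% of its change in bond order at the transition state, and O1-C3 has made 31% of its change in bond order. What does that come to for the pair? On average the two forming bonds stand at 37% of their change in bond order. As to where the saddle point lies on the path, the blind forecast that the transition state would be early holds: this is an early transition state.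

Which way does charge move between the two molecules? The orbital energies bear on this, and the gap from the HOMO of partner B to the LUMO of partner A at B3LYP-D3(BJ)/def2-SVP, 3.1 eV, is smaller than the gap from the HOMO of partner A to the LUMO of partner B at B3LYP-D3(BJ)/def2-SVP, 8.7 eV. At the saddle point itself, partner B has given up 0.25 e of charge at the transition state.

How high is the climb, and what is it made of? An energy needs its convention stated, and here the level is PBE0-D3(BJ)/def2-SVP//B3LYP-D3(BJ)/def2-SVP in the gas phase and the energies are given in electronic energy, unless something else is named; a barrier is counted from the separated molecules. Splitting the climb into parts, the 17.2 kcal/mol of electronic energy to distort partner A, the 11.0 kcal/mol of electronic energy to distort partner B and the electronic interaction energy of -15.7 kcal/mol between them add up to the barrier of 12.5 kcal/mol in electronic energy above the separated molecules at B3LYP-D3(BJ)/def2-SVP in the gas phase. How much energy is set free once the ring has closed? The calculation gives a reaction energy of -43.4 kcal/mol in electronic energy between the separate, relaxed molecules of the two sides at PBE0-D3(BJ)/def2-SVP//B3LYP-D3(BJ)/def2-SVP in the gas phase. The remaining question is the height at the level that was asked about, where the saddle point stands for an 11.4 kcal/mol barrier in electronic energy above the separated molecules at PBE0-D3(BJ)/def2-SVP//B3LYP-D3(BJ)/def2-SVP in the gas phase. Against that number, the blind forecast of 15.0 kcal/mol for the barrier in electronic energy above the separated molecules at PBE0-D3(BJ)/def2-SVP//B3LYP-D3(BJ)/def2-SVP in the gas phase was 3.6 kcal/mol too high. On the same geometries the more reliable ωB97M-V/def2-TZVP gives this step a barrier of 21.1 kcal/mol and a reaction energy of -34.6 kcal/mol.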